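Let us look at the bonds that have to change in `C[C@H:9](c1ccco1)[C:2](=O)[CH:8]=[N+:4]=[N-:7]>>C[C@H:9](c1ccco1)[CH:8]=[C:2]=O.[N:4]#[N:7]`. C9-C8 has to form, C9-C2 has to break, and C8-N4 has to break as well. C2-C8 rises to a double bond, and N4-N7 ends as the triple bond of the departing nitrogen molecule. C9 carries its methyl group, its hydrogen and the furan ring with it from C2 to C8, and the oxygen stays on C2.

As drawn, from left to right, this step is a Wolff rearrangement.

So we have one saddle point to talk about, and we have two questions for the board. How high is it? And when we say "the barrier", which of the possible numbers do we mean, in which kind of energy, and counted from which point?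

We fix our terms before any energy goes up. Barriers are counted from the reactant at its lowest located minimum; unless something else is named they are given in electronic energy, in the gas phase, at ωB97M-V/def2-TZVP//B3LYP-D3(BJ)/def2-SVP.

We start with the bare electronic energy. For this step the calculation finds a barrier of 35.1 kcal/mol in electronic energy above the reactant at its lowest located minimum at ωB97M-V/def2-TZVP//B3LYP-D3(BJ)/def2-SVP in the gas phase.

Now we walk through the kinds of energy one at a time, and zero-point energy is the next on our list. Zero-point energy is the vibrational energy that a molecule keeps even in its lowest vibrational state. With that term included, we write down a barrier of 31.8 kcal/mol in electronic energy with zero-point energy above the reactant at its lowest located minimum at ωB97M-V/def2-TZVP//B3LYP-D3(BJ)/def2-SVP in the gas phase.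

Next the board carries a barrier of 32.3 kcal/mol in enthalpy above the reactant at its lowest located minimum at ωB97M-V/def2-TZVP//B3LYP-D3(BJ)/def2-SVP in the gas phase.

Then we move on to free energy, treating every vibration as harmonic. The computed value is a barrier of 30.6 kcal/mol in free energy (harmonic, 1 atm) above the reactant at its lowest located minimum at ωB97M-V/def2-TZVP//B3LYP-D3(BJ)/def2-SVP in the gas phase.

What happens when we change the treatment of the low modes? We then have a barrier of 31.0 kcal/mol in free energy (low modes after Grimme, 1 atm) above the reactant at its lowest located minimum at ωB97M-V/def2-TZVP//B3LYP-D3(BJ)/def2-SVP in the gas phase.

The standard state is the last thing to change. This entry is a barrier of 30.6 kcal/mol in free energy (harmonic, 1 M) above the reactant at its lowest located minimum at ωB97M-V/def2-TZVP//B3LYP-D3(BJ)/def2-SVP in the gas phase. With the low modes treated as before, we arrive at a barrier of 31.0 kcal/mol in free energy (low modes after Grimme, 1 M) above the reactant at its lowest located minimum at ωB97M-V/def2-TZVP//B3LYP-D3(BJ)/def2-SVP in the gas phase.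

Now the second question: where does the count begin? Every barrier so far starts from the reactant at its lowest located minimum. The path also has a minimum at its reactant end, and that minimum is a starting point of its own. Taking it as the zero, the calculation has a barrier of 35.1 kcal/mol in electronic energy above the minimum at the reactant end of the path at ωB97M-V/def2-TZVP//B3LYP-D3(BJ)/def2-SVP in the gas phase.

Where does the step lead? Two products stand at the end of the path, `C[C@@H](C=C=O)c1ccco1` and `N#N`. One figure for this is a -21.9 kcal/mol reaction energy in electronic energy between the minima at the two ends of the path at B3LYP-D3(BJ)/def2-SVP in the gas phase. The second figure on the board is a -33.3 kcal/mol reaction energy in electronic energy between the minima at the two ends of the path at ωB97M-V/def2-TZVP//B3LYP-D3(BJ)/def2-SVP in the gas phase.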